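`CS(=O)(=O)[N:1]=[N+:4]=[N-:6].NC(=O)[CH:2]=[CH2:9]`

Five atoms make up the ring in which the bonds change in this case: N1, N4 and N6 of the azide, C2 and C9 of the alkene. The reaction as drawn is `CS(=O)(=O)[N:1]=[N+:4]=[N-:6].NC(=O)[CH:2]=[CH2:9]>>CS(=O)(=O)[N:1]1[N:4]=[N:6][C@@H:2](C(N)=O)[CH2:9]1`. The step drawn here, read from left to right, is a 1,3-dipolar cycloaddition of an azide to an alkene.

The structures settle a good deal. In the azide the three nitrogens stand in a chain, with N1 bonded to the sulfur of the methylsulfonyl group, N4 in the centre with a formal positive charge, and N6 at the terminus with a formal negative charge. In the alkene, C2 carries the amide group and one hydrogen, while C9 is the methylene end. Two bonds form, N1-C9 and N6-C2, each joining an end of the azide chain to a carbon of the alkene, so a five-membered ring closes, which runs N1, N4, N6, C2, C9. As drawn, N1-N4 drops to a single bond and C9-C2 drops to a single bond. The product as drawn has a double bond between N4 and N6 and carries no formal charge, and C2 is a stereocentre in it. What the drawings leave open is the energy of this change and the course it takes along the path.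

What follows is electronic energy at B3LYP-D3(BJ)/def2-SVP in the gas phase, with each barrier counted from the complex of the two partners, wherever nothing else is named. For the bonds, by bond order is meant the Wiberg bond order in the IAO basis.

Take N1 with C9, and N6 with C2. 4% of the way along the stretch of the path in which the bonds change, the electronic energy at B3LYP-D3(BJ)/def2-SVP in the gas phase lies 7.2 kcal/mol above the complex of the two partners; N1-C9 measures 2.47 Å (bond order 0.07), N6-C2 measures 2.71 Å (0.04).

The path has a single stage. Where on that path does the transition state lie? The transition state lies at 45% of the stretch of the path in which the bonds change. How far have the bond changes come at that place? Judged by how far the bond changes have come at the transition state, 36% on average (under 40% early, over 60% late), the transition state is early; the per cent of the stretch says where it lies on the way, which is another measure. How high is the barrier that the complex of the two partners has to cross? The calculation gives a 16.8 kcal/mol barrier above the complex of the two partners, in electronic energy at B3LYP-D3(BJ)/def2-SVP in the gas phase, with a 20.8 kcal/mol barrier above the complex of the two partners, in electronic energy at ωB97M-V/def2-TZVP//B3LYP-D3(BJ)/def2-SVP in the gas phase beside it.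

The atoms to look at once more are N1 and C9, and N6 and C2. 49% of the way along the stretch of the path in which the bonds change, the electronic energy at B3LYP-D3(BJ)/def2-SVP in the gas phase lies 16.7 kcal/mol above the complex of the two partners; N1-C9 measures 2.01 Å (bond order 0.43), N6-C2 measures 2.20 Å (0.36). At 49% of that stretch the path is not yet at its end: the energy there lies 34.9 kcal/mol above the minimum at the product end of the path. The step carries a reaction energy of -18.2 kcal/mol between the minima at the two ends of the path, in electronic energy at B3LYP-D3(BJ)/def2-SVP in the gas phase.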